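Note to self on this step. Reactant end of the path, every bond still as drawn: the bicycle `C[C:4]1=[CH:10][C@H:11]2[C:7](=O)[O:2][C@@H:3]1[CH:9]=[C:8]2C(F)(F)F`. The whole step reads `C[C:4]1=[CH:10][C@H:11]2[C:7](=O)[O:2][C@@H:3]1[CH:9]=[C:8]2C(F)(F)F>>C[c:4]1[cH:10][cH:11][c:8](C(F)(F)F)[cH:9][cH:3]1.O=[C:7]=[O:2]`.

The step drawn here, read from left to right, is a retro-Diels-Alder loss of carbon dioxide from the bicyclic adduct of a 2-pyrone and an alkyne.

First, read the labels carefully. C3 and C11 are the two bridgeheads, each with one hydrogen. Three bridges of two atoms join them. One is C4 and C10, double-bonded to each other, with the methyl group on C4. One is C9 and C8, also double-bonded, with the trifluoromethyl group on C8. The third is O2 and C7, the ester bridge, where C7 carries the carbonyl oxygen. Any two of the three bridges close a six-membered ring with the bridgeheads.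

Now the right side. Two bonds break: C11-C7 and C3-O2. No pair of atoms that starts apart ends up bonded. The six carbons C3, C4, C10, C11, C8 and C9 stay in one ring, which is the benzene ring of `C[c:4]1[cH:10][cH:11][c:8](C(F)(F)F)[cH:9][cH:3]1`, with C4 and C8 para to each other. The hydrogens on C3, C10, C11 and C9 stay on those atoms. C7 and O2 leave as `O=[C:7]=[O:2]`, and O2-C7 rises to a double bond. Around the ring, C11-C10, C11-C8, C4-C3 and C3-C9 are drawn single on the left and aromatic on the right, while C10-C4 and C8-C9 are drawn double on the left and aromatic on the right.

Conventions for these notes: unless something else is named, an energy here is an electronic energy at B3LYP-D3(BJ)/def2-SVP in the gas phase, and a barrier is counted from the minimum at the reactant end of the path. Also, the bond orders are of Wiberg's kind, in the IAO basis.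

Take the two bonds that break, C11-C7 and C3-O2: in the calculation, at 24% of the stretch of the path in which the bonds change the electronic energy at B3LYP-D3(BJ)/def2-SVP in the gas phase is 13.9 kcal/mol above the minimum at the reactant end of the path, with C11-C7 at 1.67 Å (bond order 0.76), C3-O2 at 1.81 Å (0.62).

How high is the top of the path? The calculation finds a barrier of 16.1 kcal/mol in electronic energy above the minimum at the reactant end of the path at B3LYP-D3(BJ)/def2-SVP in the gas phase. Right beside it stands a barrier of 21.1 kcal/mol in electronic energy above the minimum at the reactant end of the path at ωB97M-V/def2-TZVP//B3LYP-D3(BJ)/def2-SVP in the gas phase.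

Where does the transition state lie? The transition state lies at 36% of the stretch of the path in which the bonds change. Judged by how far the bond changes have come, the transition state is early. Along the path the bonds change in one stage.

Back to C11-C7 and C3-O2 once more: at 95% of the stretch of the path in which the bonds change the electronic energy at B3LYP-D3(BJ)/def2-SVP in the gas phase is 21.4 kcal/mol below the minimum at the reactant end of the path, with C11-C7 at 2.34 Å (bond order 0.09), C3-O2 at 2.34 Å (0.03).

At 95% of that stretch the path is not yet at its end: the energy there lies 30.7 kcal/mol above the minimum at the product end of the path. The step has a -52.1 kcal/mol reaction energy in electronic energy between the minima at the two ends of the path at B3LYP-D3(BJ)/def2-SVP in the gas phase.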